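`C[S@:9](=[O:6])[S:2][CH:7](c1ccco1)c1ccco1`

Five atoms close the ring in which the bonds change: H7, O6, S9, S2 and C7. They stand in this reaction: `C[S@:9](=[O:6])[S:2][CH:7](c1ccco1)c1ccco1>>C[S:9][OH:6].c1coc([C:7](c2ccco2)=[S:2])c1`.

Read the left side atom by atom. S9 carries a methyl group, O6 and S2. S2 is joined to C7, and C7 carries H7 and two furan rings. O6 and H7 stand at the two ends of this chain, so a bond between them closes the ring. The step drawn here, read from left to right, is a syn elimination of a thiosulfinate over five centres, giving a thiocarbonyl compound and a sulfenic acid.

Which bonds change? H7-O6 forms, while H7-C7 breaks and S2-S9 breaks. C7-S2 rises to a double bond, and S9-O6 drops to a single bond. The right side holds the two fragments: `C[S:9][OH:6]` keeps S9, O6 and H7, and `[S:2]=[C:7](c1ccco1)c1ccco1` keeps C7 and S2.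

That leaves the energy of the saddle point between these two sides. How high is the barrier? From which structure is it counted? What becomes of the number at other levels on the same geometries, and what becomes of it inside a continuum?

Read every energy as electronic energy at ωB97M-V/def2-TZVP on geometries from B3LYP-D3(BJ)/def2-SVP in the gas phase unless the sentence names something else, and every barrier as measured from the reactant at its lowest located minimum. On that footing, the step faces a 23.4 kcal/mol barrier at ωB97M-V/def2-TZVP//B3LYP-D3(BJ)/def2-SVP in the gas phase, in electronic energy, above the reactant at its lowest located minimum.

Now the starting point of the count. A single molecule enters this step, and the minimum at the reactant end of the path is a starting point of its own. The same saddle point carries a 21.6 kcal/mol barrier at ωB97M-V/def2-TZVP//B3LYP-D3(BJ)/def2-SVP in the gas phase, in electronic energy, above the minimum at the reactant end of the path.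

What does the level of theory do to the number? Level after level on the same structures (the saddle point and the minima on both sides, from B3LYP-D3(BJ)/def2-SVP), the barrier in electronic energy above the reactant at its lowest located minimum in the gas phase reads 11.2 kcal/mol at B3LYP-D3(BJ)/def2-SVP, 16.6 kcal/mol at M06-2X/6-311+G(d,p), 15.9 kcal/mol at M06-2X/6-31G(d), 21.3 kcal/mol at M06-2X/def2-TZVP and 23.4 kcal/mol at ωB97M-V/def2-TZVP.

How does each of the M06-2X entries stand against the level of the geometry? Take them in turn: with B3LYP-D3(BJ)/def2-SVP as the reference, M06-2X/6-311+G(d,p)//B3LYP-D3(BJ)/def2-SVP gives a barrier, counted from the reactant at its lowest located minimum, that is 5.4 kcal/mol higher, in electronic energy in the gas phase. Next, with B3LYP-D3(BJ)/def2-SVP as the reference, M06-2X/6-31G(d)//B3LYP-D3(BJ)/def2-SVP gives a barrier, counted from the reactant at its lowest located minimum, that is 4.7 kcal/mol higher, in electronic energy in the gas phase. And with B3LYP-D3(BJ)/def2-SVP as the reference, M06-2X/def2-TZVP//B3LYP-D3(BJ)/def2-SVP gives a barrier, counted from the reactant at its lowest located minimum, that is 10.1 kcal/mol higher, in electronic energy in the gas phase.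

One question on the count remains: what does a continuum do? Acetonitrile comes first: the barrier, counted from the reactant at its lowest located minimum, rises by 1.2 kcal/mol on the way from the gas phase into a conductor-like polarizable continuum model of acetonitrile, at B3LYP-D3(BJ)/def2-SVP, in electronic energy; the barrier, counted from the reactant at its lowest located minimum, moves by 1.0 kcal/mol, which counts as about the same, on the way from the gas phase into the SMD (solvation model based on density) continuum model of acetonitrile, at B3LYP-D3(BJ)/def2-SVP, in electronic energy. Toluene comes next: the barrier, counted from the reactant at its lowest located minimum, moves by 0.7 kcal/mol, which counts as about the same, on the way from the gas phase into a conductor-like polarizable continuum model of toluene, at B3LYP-D3(BJ)/def2-SVP, in electronic energy; the barrier, counted from the reactant at its lowest located minimum, moves by 0.5 kcal/mol, which counts as about the same, on the way from the gas phase into the SMD (solvation model based on density) continuum model of toluene, at B3LYP-D3(BJ)/def2-SVP, in electronic energy.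

Where does the step lead? The path ends with a reaction energy of -7.2 kcal/mol at B3LYP-D3(BJ)/def2-SVP in the gas phase, in electronic energy, between the minima at the two ends of the path. The step carries a reaction energy of 6.8 kcal/mol at ωB97M-V/def2-TZVP//B3LYP-D3(BJ)/def2-SVP in the gas phase, in electronic energy, between the minima at the two ends of the path.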